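How far along its path does the saddle point of this step lie, how does that position go with the reaction energy inside its class and from class to class, and does this step go with its class?

As drawn in `Fc1ccccc1[C:4](/[CH:3]=[CH:9]\[CH:7]=[CH2:6])=[O:8]>>Fc1ccccc1[C:4]1=[CH:3][CH:9]=[CH:7][CH2:6][O:8]1`, the carbonyl carbon C4 carries an ortho-fluorophenyl group, with the fluorine on the ring carbon next to the one bonded to C4. O8 is the carbonyl oxygen, bonded to C4 and to nothing else. C3, C9 and C7 each carry one hydrogen and no other group, and C6 is a bare methylene end with two hydrogens. The fluorine stands on the aryl ring, and no reacting atom bears it directly. The reactant `[CH2:6]=[CH:7]/[CH:9]=[CH:3]\[C:4](=[O:8])c1ccccc1F` is an aryl ketone whose carbonyl carbon is joined to a chain of four carbons, C3, C9, C7 and C6, with double bonds at C9-C3 and C6-C7. Across C9-C3, the atoms C4 and C7 stand on the same side in the drawing. The product `Fc1ccccc1C1=CC=CCO1` holds a six-membered ring of five carbons and one oxygen, and the aryl group sits on a ring carbon.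

The step drawn here, read from left to right, is a 6 pi electrocyclic ring closure.

Six atoms take part, in the chain O8, C4, C3, C9, C7, C6. The two ends of that chain meet: C6-O8 forms, and this is the one new bond of the step, closing the ring. No bond is lost outright. The double bonds shift along the chain instead. C4-O8 drops to a single bond and C3-C4 rises to a double bond. C9-C3 drops to a single bond and C7-C9 rises to a double bond. C6-C7 drops to a single bond. The carbonyl group is gone in the product: O8 is a ring oxygen between C4 and C6. C4 holds O8 by a single bond, C3 by a double bond, and the aryl group as its third neighbour. C6 keeps its two hydrogens and stands between C7 and O8. No hydrogen moves and no atom leaves, and reactant and product are isomers. None of the bonds of the aryl group changes as drawn.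

Energies are electronic, at B3LYP-D3(BJ)/def2-SVP in the gas phase, counted from the minimum at the reactant end of the path; how far a bond has come means the share made of its change in Wiberg bond order between the path's two ends. 16.9 kcal/mol up to the saddle point, -5.9 kcal/mol from end to end of the path. The saddle point in numbers: C6-O8 1.97 Å (bond order 0.38). The forming bond has come 38% of its way at the saddle point; the 174 steps of its class computed alike show a median of 40%, eight of ten between 37% and 41%: this step lies at the lower edge of that span, within a point of its end. Of these steps the half with a reaction energy of -22.7 kcal/mol or under has its saddle points at a median of 41%, the other half at 39%: 2 points apart, the more downhill half the further along, but step by step the tie is weak (a correlation of -0.45 between reaction energy and progress; short of -0.50): in this class the two halves do not part clearly; this step is of the less downhill half. Three classes, computed alike and ordered by their median reaction energies, each with that median and, behind it, the median of how far the bonds have come at its saddle points: a retro-Diels-Alder loss of dinitrogen from the bicyclic adduct of an azine and an alkene, 196 steps: -35.2 kcal/mol, 39%; this step's class, 174 steps: -22.7 kcal/mol, 40%; a cheletropic loss of carbon monoxide from a cyclic ketone to a diene, 333 steps: +28.4 kcal/mol, 58%. Eight of ten or more of the steps of this step's class keep within 3 points of its median; allow for as much on a next step of the class.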